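Student: Here is the step, `[N-:5]=[N+:2]=[O:6].C[C:8]#[C:7]c1cccc(F)c1>>C[c:8]1[n:5][n:2][o:6][c:7]1-c1cccc(F)c1`: which bonds have to be made and broken, and what is each molecule?

Tutor: Two bonds have to be made, O6-C7 and N5-C8. As drawn, from left to right, this step is a 1,3-dipolar cycloaddition of nitrous oxide to an alkyne. Take the molecules in turn. The first, `[N-:5]=[N+:2]=[O:6]`, is nitrous oxide, an open chain of three atoms with N2 in the middle, N5 at one end and O6 at the other; the drawing puts a positive formal charge on N2 and a negative one on N5. The second, `C[C:8]#[C:7]c1cccc(F)c1`, is an alkyne whose triple bond joins C7 and C8. C8 carries a methyl group. C7 carries a phenyl ring with a fluorine at a meta position to that carbon. Neither alkyne carbon bears a hydrogen. The product, `C[c:8]1[n:5][n:2][o:6][c:7]1-c1cccc(F)c1`, is a single neutral molecule built on a five-membered ring, which runs C8, N5, N2, O6, C7 and back to C8. Nothing breaks outright. What is gone on the product side is the triple bond between C7 and C8 and the two double bonds at N2: those three links now stand as bonds of the ring, and the formal charges are gone as well.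

The comparison is of electronic energies in the gas phase; the geometries come from B3LYP-D3(BJ)/def2-SVP and stay the same at both levels; each reaction energy is taken between the separate, relaxed molecules of the two sides. The reaction energy of this step is -43.6 kcal/mol at B3LYP-D3(BJ)/def2-SVP, -37.7 kcal/mol at B3LYP-D3(BJ)/def2-TZVP; the shift is +5.9 kcal/mol. Over 119 counted steps of this class, the median shift is +5.8 kcal/mol, with eight of ten between +5.3 kcal/mol and +6.3 kcal/mol; this step, one of those counted, lies inside that span. Given a further step of the class, its reaction energy at B3LYP-D3(BJ)/def2-SVP plus 5.8 kcal/mol stands for the one at B3LYP-D3(BJ)/def2-TZVP; 0.5 kcal/mol is the margin, that span's farthest reach from its median; what the margin covers is the shift's spread among the counted steps, not the error of either level. Worked on this step, -43.6 kcal/mol plus 5.8 kcal/mol makes -37.8 kcal/mol; at B3LYP-D3(BJ)/def2-TZVP the calculation gives -37.7 kcal/mol, a gap of 0.1 kcal/mol, inside the margin; if the 5.8 kcal/mol is left out, the gap comes to 5.9 kcal/mol.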